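`[H]/[O+]=[C-:1]\[N:9]=[CH:3]/[NH:2][CH3:4]`

I read the drawing. C1 carries a formal negative charge and is doubly bonded to an oxygen. That oxygen carries one hydrogen and a formal positive charge. C1 has one more neighbour, N9. N9 is doubly bonded to C3, and C3 bears a single hydrogen. C3 is joined to N2 by a single bond. N2 holds one hydrogen and the methyl carbon C4. That makes a chain of four heavy atoms, C1, N9, C3 and N2, with the oxygen on C1 and the methyl group on N2.

Now the whole step: `[H]/[O+]=[C-:1]\[N:9]=[CH:3]/[NH:2][CH3:4]>>[H]/[N:2]=[CH:3]/[N:9]=[C:1](/O)[CH3:4]`.

On the right side C4 stands on C1. C1 now holds a hydroxyl group, and the formal charges are gone. N2 still has its hydrogen, C3 still has its hydrogen, and the oxygen still has its own. No hydrogen changes its atom. The chain of four stays intact. So the methyl group moves from one end of the chain to the other.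

I list the bonds and commit to them. C4-N2 breaks. C4-C1 forms. C3-N2 rises to a double bond. C3-N9 drops to a single bond. C1-N9 rises to a double bond.

Three things stay open. Where on the path does the transition state lie? How high does the energy stand there? Do C4-N2 and C4-C1 change together or one after the other?

To go on I need my terms. The level is B3LYP-D3(BJ)/def2-SVP in the gas phase and the energies are given in electronic energy, unless something else is named; a barrier is counted from the minimum at the reactant end of the path. Bond orders are Wiberg bond orders in the IAO basis.

I take the position of the transition state now. The transition state lies at 40% of the stretch of the path in which the bonds change. At that spot I look at C4 and its two partners, C1 and N2. 40% into the stretch of the path in which the bonds change, the electronic energy at B3LYP-D3(BJ)/def2-SVP in the gas phase stands at 51.9 kcal/mol above the minimum at the reactant end of the path; C4-C1 is 2.28 Å long (bond order 0.42), C4-N2 is 2.01 Å long (0.49).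

Now I take the height of this point as a barrier. The climb comes out as a barrier in electronic energy above the minimum at the reactant end of the path at B3LYP-D3(BJ)/def2-SVP in the gas phase that comes to 51.9 kcal/mol. Beside it stands a barrier in electronic energy above the minimum at the reactant end of the path at ωB97M-V/def2-TZVP//B3LYP-D3(BJ)/def2-SVP in the gas phase that comes to 53.3 kcal/mol.

Next I place the saddle point among the bond changes. Judged by how far the bond changes have come, the transition state is central.

Then comes the question of sequence. Along the path the bonds change in one stage. For the bond that breaks, C4-N2 reaches half of its change at 39% of the stretch of the path in which the bonds change. For the bond that forms, C4-C1 reaches half of its change at 46% of that stretch.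

I return to C4 and the same two partners, this time on the other side of the saddle point. 74% into the stretch of the path in which the bonds change, the electronic energy at B3LYP-D3(BJ)/def2-SVP in the gas phase stands at 25.1 kcal/mol above the minimum at the reactant end of the path; C4-C1 is 2.03 Å long (bond order 0.81), C4-N2 is 2.34 Å long (0.07).

The point at 74% of that stretch is not the path's end: its energy stands 67.5 kcal/mol above the minimum at the product end of the path. The step has a reaction energy in electronic energy between the minima at the two ends of the path at B3LYP-D3(BJ)/def2-SVP in the gas phase that comes to -42.4 kcal/mol.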